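Which bonds have to be made and which broken in `C1(NC(=O)C[C@@H](c2ccc(cc2)OC)c2c(OC)cc(OC)[c:2]c2OC[CH:6]=[CH2:3])CCCC1>>c1([C@@H](CC(=O)NC2CCCC2)c2ccc(OC)cc2)c2[c:2](c(OC)cc1OC)[CH2:3][CH:6]CO2`? C3-C2 forms, and C3-C6 drops to a single bond. No bond is drawn as breaking.

The drawing shows a six-membered ring closure by an aryl radical onto an allyl group.

What sits on and next to the reacting atoms? C2 is the ring carbon that bears the unpaired electron in the reactant. One neighbour of C2 carries a methoxy group, and the other carries the oxygen of the allyl group. That oxygen is joined through a methylene to C6, and C3 is the terminal methylene. C3 bonds to C2, so a ring closes that holds the oxygen. In the product the unpaired electron stands on C6.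

What do the two bonds look like in each structure? The allyl group of the reactant has C3-C6 of length 1.32 Å at the reactant end.

How far apart are C3 and C2 at the transition state, and what has become of C3-C6 there? The computation gives a C3-C2 distance of 2.37 Å at the saddle, beside C3-C6 of length 1.34 Å in the transition state.

The new ring shows a C3-C2 separation of 1.51 Å at the product end, along with C3-C6 at 1.48 Å in the path's last minimum.

How high does the barrier lie? On the energy side, gas-phase electronic energy is meant, measured from the path's first minimum. The neural network potential OrbMol v2 provided both geometries and energies. The closure of this ring has a 4.9 kcal/mol barrier. The path began from a single initial conformer.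

Where does the step finish? The two sides differ by a reaction energy that comes to -42.5 kcal/mol from one end of the path to the other. The potential aims to copy ωB97M-V with def2-TZVPD.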